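`[c:7]1([NH:6][C:1](=[O:5])[C@@H:4]2[N:3]=C(c3ccccc3)c3cc(c(cc3C2)OC2CCCC2)OC)[cH:2]cccc1Cl`

The moving part is the bond C1-N6, between the carbonyl carbon and the nitrogen of a secondary amide in `[c:7]1([NH:6][C:1](=[O:5])[C@@H:4]2[N:3]=C(c3ccccc3)c3cc(c(cc3C2)OC2CCCC2)OC)[cH:2]cccc1Cl`. The motion is a rotation around the carbon-nitrogen bond of an N-aryl amide. On the carbonyl side, C1 carries O5 and C4, a ring carbon bearing a hydrogen. C4 belongs to a six-membered ring fused to a benzene ring with methoxy and cyclopentyloxy groups, and its neighbour N3 is the imine nitrogen of that ring, whose imine carbon holds a phenyl group. On the nitrogen side, N6 carries H6 and C7, the first carbon of a benzene ring with chlorine on one carbon beside C7 and a hydrogen on the other, C2. The source of both geometries and energies is OrbMol v2 (a neural network potential). The drawing leaves several matters open. Which atom lies on the side of O5 at each end of the turn? Does C1-N6 stretch on the way up? Does N6 stay level at the top? Does H6 stay near N3? Does the chlorinated ring keep its place?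

The side of O5 is held by C7 in the starting form and by H6 in the final form. The turn itself appears in the dihedral angles. At the top of the barrier the dihedral angle O5-C1-N6-H6 comes to 93°; it is about 180° in the starting form and about 5° in the final form. At the top of the barrier the torsion angle O5-C1-N6-C7 comes to -120°; it is about 0° in the starting form and about 170° in the final form. The bonds at the axis come next. C1-N6 runs from 1.36 Å in the starting form to 1.43 Å at the top of the barrier and to 1.37 Å in the final form. C1-O5 passes from 1.21 Å in the starting form to 1.20 Å at the top of the barrier and to 1.22 Å in the final form. At the top of the barrier C1-C4 stands at 1.54 Å; it is 1.54 Å in the starting form and 1.53 Å in the final form. The amide nitrogen follows. The total of the bond angles around N6 reads about 350° at the top of the barrier, against 360° in the starting form and 358° in the final form. Contact across the molecule is read from H6 and N3. The distance H6···N3 comes to 3.1 Å at the top of the barrier, against 2.2 Å in the starting form and 4.0 Å in the final form. The chlorinated ring takes part as well. N6-C7 turns as well on the way. At the top of the barrier the tilt about N6-C7, counted from flat, comes to about 40°; it is about 5° in the starting form and about 70° in the final form.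

The energies complete the account. Values are gas-phase electronic energy, measured from the starting form. The motion crosses a 15.5 kcal/mol barrier. The path was followed from one initial conformer. The end lies 7.6 kcal/mol above the start. The potential approximates ωB97M-V with def2-TZVPD. The final form faces 7.9 kcal/mol for the reverse step. Just one of the two ways over the top was computed.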